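Let us begin with what you can read straight off the drawing, the groups that sit on and next to the reacting atoms: `CC(C)[C:3](C)=[C:1]=O.COC[CH:8]=[O:4]>>COC[C@@H:8]1[C@@:3](C)(C(C)C)[C:1](=O)[O:4]1`. As drawn, from left to right, this step is a [2+2] cycloaddition of a ketene with a carbonyl compound to a beta-lactone.

Take the ketene, `CC(C)[C:3](C)=[C:1]=O`. What sits on its reacting atoms? C1 is the central carbon of the ketene. It holds an oxygen atom by one double bond and C3 by the other, and it carries no further group. C3 stands at the other end of that carbon-carbon double bond, and it bears two groups, a methyl group and an isopropyl group. You will find no hydrogen atom on C3.

Now look at its partner, `COC[CH:8]=[O:4]`. This molecule is an aldehyde. C8 is the carbonyl carbon, joined to O4 by a double bond, and it bears one hydrogen atom and a methylene group. That methylene group carries a methoxy group, so an ether oxygen stands two bonds away from C8. O4 carries nothing beyond its double bond to C8.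

Which atoms meet? Read the labels across the arrow, to `COC[C@@H:8]1[C@@:3](C)(C(C)C)[C:1](=O)[O:4]1`. You see two new bonds. C3-C8 forms, joining the substituted end of the ketene to the carbonyl carbon. C1-O4 forms, joining the central carbon of the ketene to the carbonyl oxygen. Does any bond break? As drawn, none does. C3-C1 drops to a single bond, and C8-O4 drops to a single bond.

What does the product look like? It holds a ring of four atoms. Walk round it and you pass C1, C3, C8 and O4, then come back to C1. C1 keeps its oxygen atom as a carbonyl group and stands between C3 and O4. C3 keeps its methyl and isopropyl groups, and its four neighbours are now all carbon atoms. C8 keeps its hydrogen atom and the methoxymethyl side chain, and its ring neighbours are C3 and O4. Each of C3 and C8 carries four different substituents, and the product is drawn with a defined configuration at both.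

Energies are electronic, at B3LYP-D3(BJ)/def2-SVP in the gas phase, counted from the complex of the two partners; how far a bond has come means the share made of its change in Wiberg bond order between the path's two ends. 26.2 kcal/mol up to the saddle point, -27.7 kcal/mol from end to end of the path. The saddle point in numbers: C3-C8 2.35 Å (bond order 0.30) and C1-O4 1.83 Å (bond order 0.41). The 342 steps of its class, computed alike, have a median of 34% for how far the two forming bonds have come at the saddle point, and eight of ten lie between 29% and 41%; here it is 35% on the mean: this step lies inside that span. Cut in two at their median reaction energy, -30.7 kcal/mol, these steps part so: the more downhill half has its saddle points at a median of 32%, the other half at 36%: 4 points apart, the more downhill half the less far along, but step by step the tie is weak (a correlation of +0.33 between reaction energy and progress; under +0.50): in this class the two halves do not part clearly; this step is of the less downhill half. Three classes, computed alike and ordered by their median reaction energies, each with that median and, behind it, the median of how far the bonds have come at its saddle points: 118 steps of the kind a 1,3-dipolar cycloaddition of a nitrile oxide to an alkyne: -76.2 kcal/mol, 18%; this step's own class, 342 steps: -30.7 kcal/mol, 34%; 333 steps of the kind a cheletropic loss of carbon monoxide from a cyclic ketone to a diene: +28.4 kcal/mol, 58%. Eight of ten or more of the steps of this step's class keep within 7 points of its median; allow for as much on a next step of the class.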